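The drawing of `[CH2:3]=[C:7](C)[CH2:6][S:9][C:4]#[N:5]` tells most of the story. S9 sits on the methylene C6, and C6 is joined to C7, which carries a methyl group and a double bond to the methylene end C3. S9 also holds the cyano group, with C4 triple-bonded to N5. In `[CH2:6]=[C:7](C)[CH2:3][N:5]=[C:4]=[S:9]` the nitrogen N5 sits on C3, and S9 is a terminal atom on C4.

Reading across the two drawings, one bond forms, N5-C3, and one breaks, S9-C6. C4-S9 rises to a double bond, C6-C7 rises to a double bond, and C7-C3 drops to a single bond. N5-C4 is drawn triple in the reactant and double in the product. At the saddle point the reacting atoms C3, C7, C6, S9, C4 and N5 form a ring of six atoms.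

The saddle point and the minima on both sides were optimised at B3LYP-D3(BJ)/def2-SVP. Every other level here is a single point on those structures. How far does the barrier for this one saddle point differ from level to level? And how high is it at each of them? What follows is electronic energy at B3LYP-D3(BJ)/def2-SVP in the gas phase wherever nothing else is named, with each barrier counted from the reactant at its lowest located minimum.

Start with the levels on the other basis set. Going from B3LYP-D3(BJ)/def2-SVP to B3LYP/6-31G(d)//B3LYP-D3(BJ)/def2-SVP, in electronic energy in the gas phase, moves the barrier, counted from the reactant at its lowest located minimum, by 0.6 kcal/mol, which counts as about the same (this shift includes the effect of dropping the dispersion correction). Beside it, going from B3LYP-D3(BJ)/def2-SVP to B3LYP-D3(BJ)/6-31G(d)//B3LYP-D3(BJ)/def2-SVP, in electronic energy in the gas phase, lowers the barrier, counted from the reactant at its lowest located minimum, by 1.1 kcal/mol. The third level on that basis set is a different method again, and going from B3LYP-D3(BJ)/def2-SVP to M06-2X/6-31G(d)//B3LYP-D3(BJ)/def2-SVP, in electronic energy in the gas phase, raises the barrier, counted from the reactant at its lowest located minimum, by 6.1 kcal/mol. Two levels remain on the basis set of the geometry's own level. Here, going from B3LYP-D3(BJ)/def2-SVP to PBE0-D3(BJ)/def2-SVP//B3LYP-D3(BJ)/def2-SVP, in electronic energy in the gas phase, raises the barrier, counted from the reactant at its lowest located minimum, by 3.1 kcal/mol. For the last of them, going from B3LYP-D3(BJ)/def2-SVP to ωB97X-D/def2-SVP//B3LYP-D3(BJ)/def2-SVP, in electronic energy in the gas phase, raises the barrier, counted from the reactant at its lowest located minimum, by 7.1 kcal/mol.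

Now for the heights themselves, in the same order, with the geometry's own level at the head. Keeping the structures of the saddle point and of the minima on both sides as B3LYP-D3(BJ)/def2-SVP gave them, the barrier in electronic energy above the reactant at its lowest located minimum in the gas phase is 19.3 kcal/mol at B3LYP-D3(BJ)/def2-SVP, 19.9 kcal/mol at B3LYP/6-31G(d), 18.2 kcal/mol at B3LYP-D3(BJ)/6-31G(d), 25.4 kcal/mol at M06-2X/6-31G(d), 22.4 kcal/mol at PBE0-D3(BJ)/def2-SVP and 26.4 kcal/mol at ωB97X-D/def2-SVP.

What about the two ends of the step, the reactant and the product? The calculation has a reaction energy of -11.6 kcal/mol in electronic energy between the separate, relaxed molecules of the two sides at B3LYP-D3(BJ)/def2-SVP in the gas phase. In the same order of levels, next comes a reaction energy of -10.6 kcal/mol in electronic energy between the separate, relaxed molecules of the two sides at B3LYP/6-31G(d)//B3LYP-D3(BJ)/def2-SVP in the gas phase, and then a reaction energy of -9.3 kcal/mol in electronic energy between the separate, relaxed molecules of the two sides at B3LYP-D3(BJ)/6-31G(d)//B3LYP-D3(BJ)/def2-SVP in the gas phase. The three remaining levels give a reaction energy of -7.3 kcal/mol in electronic energy between the separate, relaxed molecules of the two sides at M06-2X/6-31G(d)//B3LYP-D3(BJ)/def2-SVP in the gas phase, a reaction energy of -12.7 kcal/mol in electronic energy between the separate, relaxed molecules of the two sides at PBE0-D3(BJ)/def2-SVP//B3LYP-D3(BJ)/def2-SVP in the gas phase and a reaction energy of -11.5 kcal/mol in electronic energy between the separate, relaxed molecules of the two sides at ωB97X-D/def2-SVP//B3LYP-D3(BJ)/def2-SVP in the gas phase.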